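Two bonds concern us in `CC/[N:3]=[C:1](\C)[N:5](C(F)F)[C:6](C)=O>>CC[N:3](/[C:1](C)=[N:5]/C(F)F)[C:6](C)=O`: C6-N3 has to form and C6-N5 has to break. C6 is the carbonyl carbon of the acyl group. On the left C6 is bonded to N5, which also carries the difluoromethyl group, while N3 carries the ethyl group and stands double-bonded to C1. On the right C6 is bonded to N3. N5-C1 rises to a double bond. C1-N3 drops to a single bond. C1 keeps its methyl group throughout. As drawn, from left to right, this step is a 1,3-shift of an acyl group between the two nitrogens of an amidine.

We look for the saddle point and the minima on both sides at B3LYP-D3(BJ)/def2-SVP, and these structures stay on the board for the whole discussion. How high does the saddle point stand above the reactant? Where does the product lie relative to the reactant? And how far do those two numbers differ when we change the level and leave the structures alone? What follows is electronic energy at B3LYP-D3(BJ)/def2-SVP in the gas phase wherever nothing else is named, with each barrier counted from the reactant at its lowest located minimum.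

We start at the level of the optimisation itself, where the calculation finds a barrier of 26.8 kcal/mol in electronic energy above the reactant at its lowest located minimum at B3LYP-D3(BJ)/def2-SVP in the gas phase. The two minima come with a reaction energy in electronic energy between the reactant and the product, each at its lowest located minimum at B3LYP-D3(BJ)/def2-SVP in the gas phase that comes to -3.1 kcal/mol.

Now we go through the others by name: one basis set after another, then a different functional. Swapping the basis set, we write down a barrier of 27.2 kcal/mol in electronic energy above the reactant at its lowest located minimum at B3LYP-D3(BJ)/6-31G(d)//B3LYP-D3(BJ)/def2-SVP in the gas phase. For the two minima we have a reaction energy in electronic energy between the reactant and the product, each at its lowest located minimum at B3LYP-D3(BJ)/6-31G(d)//B3LYP-D3(BJ)/def2-SVP in the gas phase that comes to -3.4 kcal/mol. Set against B3LYP-D3(BJ)/def2-SVP, B3LYP-D3(BJ)/6-31G(d)//B3LYP-D3(BJ)/def2-SVP moves the barrier, counted from the reactant at its lowest located minimum, by 0.4 kcal/mol, which counts as about the same, both in electronic energy in the gas phase.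

Another basis set on the same structures brings a barrier of 25.8 kcal/mol in electronic energy above the reactant at its lowest located minimum at B3LYP-D3(BJ)/def2-TZVP//B3LYP-D3(BJ)/def2-SVP in the gas phase. Beside it on the board goes a reaction energy in electronic energy between the reactant and the product, each at its lowest located minimum at B3LYP-D3(BJ)/def2-TZVP//B3LYP-D3(BJ)/def2-SVP in the gas phase that comes to -4.1 kcal/mol. Set against B3LYP-D3(BJ)/def2-SVP, B3LYP-D3(BJ)/def2-TZVP//B3LYP-D3(BJ)/def2-SVP moves the barrier, counted from the reactant at its lowest located minimum, by 1.0 kcal/mol, which counts as about the same, both in electronic energy in the gas phase.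

Last comes a different functional, and we write down a barrier of 26.3 kcal/mol in electronic energy above the reactant at its lowest located minimum at ωB97X-D/def2-TZVP//B3LYP-D3(BJ)/def2-SVP in the gas phase. Beside it goes a reaction energy in electronic energy between the reactant and the product, each at its lowest located minimum at ωB97X-D/def2-TZVP//B3LYP-D3(BJ)/def2-SVP in the gas phase that comes to -3.8 kcal/mol. Set against B3LYP-D3(BJ)/def2-SVP, ωB97X-D/def2-TZVP//B3LYP-D3(BJ)/def2-SVP moves the barrier, counted from the reactant at its lowest located minimum, by 0.5 kcal/mol, which counts as about the same, both in electronic energy in the gas phase.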